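`CC(C)(C)c1ccc([S@H+:3][SiH2-:1])cc1>>CC(C)(C)c1ccc([S:3][SiH3:1])cc1`

`FC(F)(F)c1ccc([S@H+:3][SiH2-:1])cc1>>FC(F)(F)c1ccc([S:3][SiH3:1])cc1`

One class holds both reactions shown: taken from left to right as drawn, either one is a shift of a hydrogen from sulfur to silicon in the Lewis adduct of a silylene with a single thiol molecule, the second half of the insertion into the S-H bond, computed in the gas phase.

Both the tert-butyl member and the trifluoromethyl member are built on one benzene ring and have the same three named atoms: sulfur S3 stands on the ring, silicon Si1 stands on S3, and H3 is the named hydrogen. On the left-hand side of each reaction, S3 bears three substituents, the ring, Si1 and H3, and carries a formal positive charge; Si1 bears S3 and two unnamed hydrogens and carries a formal negative charge. On the right-hand side of each reaction, S3 bears two substituents, the ring and Si1, and Si1 bears S3 and three hydrogens, the former H3 among them; neither atom carries a formal charge. The right-hand side has the bond Si1-H3, absent on the left, and the left-hand side has the bond S3-H3, gone on the right. The one group that is changed is the para substituent of the ring: a tert-butyl group in the tert-butyl member, a trifluoromethyl group in the trifluoromethyl member. On both sides of both reactions this group stands on the ring carbon opposite the one that bears S3; it sits on no atom whose bonds change and next to none.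

The four reaction energies are computed at B3LYP-D3(BJ)/def2-SVP for the gas phase; the structures of reactants and products were optimised once, at B3LYP-D3(BJ)/def2-SVP, and their harmonic frequencies come from that level too; either member's reaction energy is a difference between the reactant and the product, each at its lowest located minimum: right-hand side less left-hand side; a difference of 1.0 kcal/mol or less is too close to call; above that, the lower reaction energy is the more negative or less positive one; a molecule's zero-point-corrected energy takes in, beside the electronic energy, the energy that its harmonic vibrations keep at absolute zero. Taken in electronic energy, the reaction energy is -46.2 kcal/mol in the tert-butyl member's case and -47.5 kcal/mol in the trifluoromethyl member's: the trifluoromethyl member is lower in reaction energy by 1.3 kcal/mol. In the zero-point-corrected energy the tert-butyl member shows a reaction energy of -45.4 kcal/mol, the trifluoromethyl member one of -46.5 kcal/mol; the trifluoromethyl member's reaction energy is the lower of the two, by 1.1 kcal/mol. The difference, the trifluoromethyl member's reaction energy less the tert-butyl member's, is what a formal exchange would cost or give: the trifluoromethyl member's reaction forwards together with the tert-butyl member's backwards. From electronic energy to the zero-point-corrected energy, +0.8 kcal/mol is the shift of the tert-butyl member's reaction energy and +1.0 kcal/mol that of the trifluoromethyl member's; the difference was -1.3 kcal/mol and becomes -1.1 kcal/mol: a change of 0.2 kcal/mol. In this class, where 123 pairs of 117 reactions are counted, a pair's difference changes by a median of 0.1 kcal/mol, against 0.8 kcal/mol for a reaction energy alone, both as sizes; in eight pairs out of ten the change is 0.2 kcal/mol or less; ranking is possible in electronic energy for 60 pairs: in the zero-point-corrected energy the ranking comes out the same in 54, opposite in none, too close to call in 6; the pairs counted for the class include this pair. Given a further pair from this class, the difference in the zero-point-corrected energy can be put equal to the one in electronic energy, a rule that is off by 0.2 kcal/mol or less eight times out of ten; the lower member stays the lower in 54 of 60 pairs that can be ranked; a difference changes by 0.1 kcal/mol in the median, a reaction energy on its own shifts by 0.8 kcal/mol: at least twice as much; the accuracy of the harmonic treatment is not what these counts test. The rule, applied to this pair, misses by 0.2 kcal/mol, within the 0.2 kcal/mol allowed; the trifluoromethyl member stays the lower member, in electronic energy and in the zero-point-corrected energy.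

How often such an estimate holds was counted on some computed cases of the class; for further cases it may hold less often.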